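On seeing the structures, the forecaster thought of a four-centre addition, in which a vinylic carbon-hydrogen bond adds across the carbon-nitrogen double bond of the small partner. The forecaster reasoned that nothing would compensate for giving up a strong vinylic bond to hydrogen. It reasoned that four atoms squeezed into so tight an arrangement should give poor overlap with the cumulated double bonds, so that the barrier should be very high. The side chain with its two hydroxyl groups was thought to be insulated from the reacting carbon by a methylene group, so that it should help little. The forecaster judged that only the electrophilic carbon and the moderately basic nitrogen of the small partner would ease the climb. The forecaster argued that the product should be the more stable side, since a new carbon-carbon bond and a new bond from nitrogen to hydrogen would replace the vinylic bond and one pi bond. With a steep climb but an energy release overall, the forecaster expected a central transition state. In it the old bond to hydrogen should be stretched and the new one substantially made, and the two distances were expected to be of comparable size.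

What can be read off the drawings is this. The alkene `C=[CH:9]CC(O)CO` and the small partner `[NH:8]=[C:1]=O` give one molecule, `C=[C:9](CC(O)CO)[C:1]([NH2:8])=O`. C1-C9 forms, N8-H9 forms, and C9-H9 breaks. The atoms C9, H9, N8 and C1 make up a ring of four atoms at the transition state. The terminal methylene group is drawn with its double bond on both sides of the equation, and the chain with the two hydroxyl groups is drawn unchanged.

Geometry comes next. The calculation gives lengths of 1.69 Å for C1-C9 and 1.53 Å for N8-H9 and 1.27 Å for C9-H9 at the transition state. A word on definitions is needed for what comes after the distances: the charges are IAO charges and the bond orders are of Wiberg's kind, in the IAO basis, at B3LYP-D3(BJ)/def2-SVP on the data set's geometries. At the saddle point the calculation finds a bond order of 0.66 for C1-C9 at the transition state, a bond order of 0.26 for N8-H9 and a bond order of 0.47 for C9-H9. The bond inside the small partner is part of the four-membered ring as well, and the calculation gives a bond order of 1.51 for C1-N8. On how far each of the three has come: C1-C9 has made 68% of its change in bond order, N8-H9 has made 29% of its change in bond order, and C9-H9 has made 51% of its change in bond order. Averaged over the three, the three forming and breaking bonds have made 49% of their change in bond order on average. The calculation also gives a synchronicity of 0.79 at the transition state. The charges in the ring are 0.44 e on C1 at the transition state, -0.58 e on N8 and 0.29 e on H9.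

Now the question is how high the saddle point lies. A convention for the energies: unless something else is named, an energy here is an electronic energy at B3LYP-D3/TZVP in the gas phase, and a barrier is counted from the separate reactants, each as the data set optimised it on its own. Bond orders and charges are ours, at B3LYP-D3(BJ)/def2-SVP on the geometries of the RGD1 data set; the energies are that set's own, at B3LYP-D3/TZVP; the set assigned the saddle point to this reaction with a trained classifier, and it reports no path followed from it at a DFT level. For the forward direction the calculation gives a barrier in electronic energy at B3LYP-D3/TZVP in the gas phase (above the separate reactants, each as the data set optimised it on its own) that comes to 56.8 kcal/mol. For the balance between the two sides it gives a reaction energy in electronic energy at B3LYP-D3/TZVP in the gas phase (between the molecules of the two sides, each as the data set optimised it on its own) that comes to -18.3 kcal/mol. For the way back it gives a reverse barrier of 75.0 kcal/mol in electronic energy at B3LYP-D3/TZVP in the gas phase (above the product as the data set optimised it on its own).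

That leaves the four items to be checked one by one. On the height of the climb: the blind forecast of 58.0 kcal/mol for the barrier in electronic energy at B3LYP-D3/TZVP in the gas phase (above the separate reactants, each as the data set optimised it on its own) lies 1.2 kcal/mol over the calculated value and counts as a hit. On the look of the saddle point: the blind forecast that the transition state would be central holds: the saddle point is central. On the bond to hydrogen that breaks: the blind forecast of 1.42 Å for C9-H9 at the transition state is 0.15 Å longer than the calculated value and counts as a hit. On the bond to hydrogen that forms: the forecast of 1.36 Å for N8-H9 is 0.17 Å shorter than the calculated value.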